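I start with the bonds in `Cc1ccc([C@@H:2](C)/[CH:3]=[CH:6]\[CH:9]=[CH2:7])cc1>>Cc1ccc(/[C:2](C)=[CH:3]\[CH:6]=[CH:9]/[CH3:7])cc1`. H2-C2 breaks. H2-C7 forms. The hydrogen H2 leaves C2, the carbon that bears the methyl group and the aryl ring, and it lands on C7, the methylene end of the chain. That end becomes a methyl group. The double bonds shift too. C2-C3 rises to a double bond. C3-C6 drops to a single bond. C6-C9 rises to a double bond. C9-C7 drops to a single bond.

As drawn, from left to right, this step is a [1,5]-sigmatropic hydrogen shift.

Now the open questions. How high is the saddle point between these two structures? When I say "the barrier", which number do I mean? What happens to that number as I go from one kind of energy to the next? And where does the step end, measured from where it began?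

I need a convention before any number. Unless the sentence names something else, read every energy as electronic energy at ωB97M-V/def2-TZVP on geometries from B3LYP-D3(BJ)/def2-SVP in the gas phase and every barrier as measured from the reactant at its lowest located minimum.

I begin with the bare electronic energy. The calculation finds a 37.6 kcal/mol barrier at ωB97M-V/def2-TZVP//B3LYP-D3(BJ)/def2-SVP in the gas phase, in electronic energy, above the reactant at its lowest located minimum. That is my starting number.

I move on to the next term. The step then carries a 34.1 kcal/mol barrier at ωB97M-V/def2-TZVP//B3LYP-D3(BJ)/def2-SVP in the gas phase, in electronic energy with zero-point energy, above the reactant at its lowest located minimum.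

The enthalpy of activation is the difference in enthalpy between the saddle point and the reactant, each with its vibrational and thermal terms included. Here the climb comes out as a 33.7 kcal/mol barrier at ωB97M-V/def2-TZVP//B3LYP-D3(BJ)/def2-SVP in the gas phase, in enthalpy, above the reactant at its lowest located minimum.

I go one stop further. I take the harmonic treatment and write down a 34.7 kcal/mol barrier at ωB97M-V/def2-TZVP//B3LYP-D3(BJ)/def2-SVP in the gas phase, in free energy (harmonic, 1 atm), above the reactant at its lowest located minimum. The low modes get their own treatment now, and I have a 34.6 kcal/mol barrier at ωB97M-V/def2-TZVP//B3LYP-D3(BJ)/def2-SVP in the gas phase, in free energy (low modes after Grimme, 1 atm), above the reactant at its lowest located minimum.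

The standard state remains. I switch it, keep the harmonic treatment, and note a 34.7 kcal/mol barrier at ωB97M-V/def2-TZVP//B3LYP-D3(BJ)/def2-SVP in the gas phase, in free energy (harmonic, 1 M), above the reactant at its lowest located minimum. With the low modes treated as before, I note a 34.6 kcal/mol barrier at ωB97M-V/def2-TZVP//B3LYP-D3(BJ)/def2-SVP in the gas phase, in free energy (low modes after Grimme, 1 M), above the reactant at its lowest located minimum.

That settles the saddle point. Now I look at where the step leads.

The step has a -7.0 kcal/mol reaction energy at B3LYP-D3(BJ)/def2-SVP in the gas phase, in electronic energy, between the minima at the two ends of the path.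

It has a -5.7 kcal/mol reaction energy at ωB97M-V/def2-TZVP//B3LYP-D3(BJ)/def2-SVP in the gas phase, in electronic energy, between the minima at the two ends of the path.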